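The groups on the reacting atoms can be read off the reaction as drawn, `C[N+:6](=[CH2:8])[N-:3]C(=O)C(F)(F)F.C/[CH:7]=[CH:9]\CC#N>>C[N:6]1[CH2:8][C@@H:7](C)[C@@H:9](CC#N)[N:3]1C(=O)C(F)(F)F`. In the left-hand molecule, N6 carries a formal positive charge, a methyl group and a double bond to the methylene carbon C8. Its neighbour N3 carries a formal negative charge and a trifluoroacetyl group, whose carbonyl carbon is bonded directly to N3. In the alkene, C7 carries a methyl group and C9 carries a cyanomethyl group, and the two groups stand cis across the double bond as drawn.

Two bonds form. C8-C7 joins the methylene end to the alkene carbon with the methyl group, and N3-C9 joins the acylated nitrogen to the alkene carbon with the cyanomethyl group. C8-N6 drops to a single bond, and C7-C9 drops to a single bond. The two nitrogens stay bonded to each other. The product as drawn holds a five-membered ring. Its ring atoms are N6, C8, C7, C9 and N3.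

The step drawn here, read from left to right, is a 1,3-dipolar cycloaddition of an azomethine imine to an alkene. The transition state followed here has the endo shape, with the methyl group as the reference group.

For the numbers to come, read every energy as electronic energy at B3LYP-D3(BJ)/def2-SVP in the gas phase unless the sentence names something else, and every barrier as measured from the complex of the two partners. Bond orders are Wiberg bond orders in the IAO basis and charges are IAO charges.

How far apart do C8 and C7 stand, and N3 and C9, on the way up? At 24% of the stretch of the path in which the bonds change the electronic energy at B3LYP-D3(BJ)/def2-SVP in the gas phase is 9.9 kcal/mol above the complex of the two partners, with C8-C7 at 2.44 Å (bond order 0.16), N3-C9 at 2.47 Å (0.12).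

Where does the transition state lie? The transition state is reached at 45% of the stretch of the path in which the bonds change.

How high is that saddle point? The calculation gives a 13.5 kcal/mol barrier at B3LYP-D3(BJ)/def2-SVP in the gas phase, in electronic energy, above the complex of the two partners. Beside it stands a 19.5 kcal/mol barrier at ωB97M-V/def2-TZVP//B3LYP-D3(BJ)/def2-SVP in the gas phase, in electronic energy, above the complex of the two partners.

How far have the bond changes come at that saddle point? Judged by how far the bond changes have come at the transition state, 36% on average (under 40% early, over 60% late), the transition state is early; the per cent of the stretch says where it lies on the way, which is another measure. The path runs in one stage.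

What lengths and bond orders do C8-C7 and N3-C9 reach on the product side of the barrier? At 98% of the stretch of the path in which the bonds change the electronic energy at B3LYP-D3(BJ)/def2-SVP in the gas phase is 18.2 kcal/mol below the complex of the two partners, with C8-C7 at 1.56 Å (bond order 0.96), N3-C9 at 1.68 Å (0.85). From the point at 98% of that stretch the energy has 12.1 kcal/mol yet to fall to the minimum at the product end of the path. The step as a whole has a reaction energy of -30.3 kcal/mol at B3LYP-D3(BJ)/def2-SVP in the gas phase, in electronic energy, between the minima at the two ends of the path.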